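On the left of this drawing, selenium carries three groups, and the carbon next to it carries two methyl groups: `COc1ccc([Se@:8](=[O:5])[C@H:1](C)[CH3:7])cc1>>COc1ccc([Se:8][OH:5])cc1.C[CH:1]=[CH2:7]`. The step drawn here, read from left to right, is a selenoxide syn elimination. Se8 is the reacting selenium. It bears O5 as a doubly bonded oxygen, a benzene ring with a methoxy group in the para position, and the isopropyl carbon C1. C1 bears one hydrogen and the two methyl groups, and C7 is the carbon of one of those methyls. H7 is one of the three hydrogens on C7. The H7-C7 bond breaks and H7 passes to O5, where the new H7-O5 bond forms. The C1-Se8 bond breaks too, which takes the isopropyl carbon off selenium. C7-C1 rises to a double bond. Two molecules come out of the step. In the selenium compound, Se8 now bears a hydroxyl group made of O5 and the former H7, joined by a single bond where the reactant has a double one. The other molecule is propene, in which C1 bears one hydrogen and the remaining methyl group, and C7 is a methylene end. Electronic energies in the gas phase, barriers from the reactant at its lowest located minimum; both levels on geometries from B3LYP-D3(BJ)/def2-SVP. 25.7 kcal/mol at M06-2X/def2-TZVP, 26.4 kcal/mol at ωB97M-V/def2-TZVP: this step's barrier moves by +0.7 kcal/mol between the two. Over 67 steps of the class, computed alike, that change has a median of +0.8 kcal/mol; its middle eight tenths run from +0.4 kcal/mol to +1.1 kcal/mol: this step lies inside that span. A next step of this class computed alike: its barrier at M06-2X/def2-TZVP plus the class's median, give or take 0.4 kcal/mol, is what to expect at ωB97M-V/def2-TZVP: it held in eight of ten or more of these steps. On this step itself the barrier at M06-2X/def2-TZVP lies 0.7 kcal/mol from the one at ωB97M-V/def2-TZVP; the median added brings it to 26.5 kcal/mol, 0.1 kcal/mol away: within the allowance. The 67 steps counted include this step.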